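`N#Cc1cccc(S[C:6]([O:1][CH2:9][CH:4]=[CH2:3])=[S:8])c1`

The bond to be made is S8-C3 and the bond to be broken is O1-C9, as the labels in `N#Cc1cccc(S[C:6]([O:1][CH2:9][CH:4]=[CH2:3])=[S:8])c1>>N#Cc1cccc(S[C:6](=[O:1])[S:8][CH2:3][CH:4]=[CH2:9])c1` show. On the left, O1 joins C6 to the allylic carbon C9, and S8 is double-bonded to C6. On the right, S8 carries C3, and O1 is double-bonded to C6. The sulfur bearing the cyano-substituted ring stays on C6 on both sides.

What else has to change? C6-O1 rises to a double bond and S8-C6 drops to a single bond. C4-C3 drops to a single bond and C9-C4 rises to a double bond. The step drawn here, read from left to right, is a concerted [3,3] rearrangement of an O-allylic thiono compound to the S-allylic thiolo compound. At the saddle point, O1, C9, C4, C3, S8 and C6 form a ring of six atoms, in the chair shape.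

How high is the barrier of this step, and which of its several numbers is meant? For the count, what follows is electronic energy at ωB97M-V/def2-TZVP on geometries from B3LYP-D3(BJ)/def2-SVP in the gas phase wherever nothing else is named, with each barrier counted from the reactant at its lowest located minimum. On that convention the step faces a 28.5 kcal/mol barrier in electronic energy above the reactant at its lowest located minimum at ωB97M-V/def2-TZVP//B3LYP-D3(BJ)/def2-SVP in the gas phase.

What does zero-point energy do to that count? With it, the same saddle point has a 27.3 kcal/mol barrier in electronic energy with zero-point energy above the reactant at its lowest located minimum at ωB97M-V/def2-TZVP//B3LYP-D3(BJ)/def2-SVP in the gas phase.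

And enthalpy? That count comes to a 26.9 kcal/mol barrier in enthalpy above the reactant at its lowest located minimum at ωB97M-V/def2-TZVP//B3LYP-D3(BJ)/def2-SVP in the gas phase.

What about free energy? The free energy of activation is the difference in Gibbs energy between the transition state and the reactant, the quantity that enters the rate of a step. Here the step has a 28.7 kcal/mol barrier in free energy (harmonic, 1 atm) above the reactant at its lowest located minimum at ωB97M-V/def2-TZVP//B3LYP-D3(BJ)/def2-SVP in the gas phase. Set against the bare electronic count, going from electronic energy to free energy (harmonic, 1 atm) at B3LYP-D3(BJ)/def2-SVP in the gas phase moves the barrier, counted from the reactant at its lowest located minimum, by 0.2 kcal/mol, which counts as about the same.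

How much hangs on the treatment of the low modes? Treated in the other way, they bring a 28.0 kcal/mol barrier in free energy (low modes after Grimme, 1 atm) above the reactant at its lowest located minimum at ωB97M-V/def2-TZVP//B3LYP-D3(BJ)/def2-SVP in the gas phase.

Which standard state is meant? The other one brings a 28.7 kcal/mol barrier in free energy (harmonic, 1 M) above the reactant at its lowest located minimum at ωB97M-V/def2-TZVP//B3LYP-D3(BJ)/def2-SVP in the gas phase. With the low modes treated as in the previous paragraph, the same standard state brings a 28.0 kcal/mol barrier in free energy (low modes after Grimme, 1 M) above the reactant at its lowest located minimum at ωB97M-V/def2-TZVP//B3LYP-D3(BJ)/def2-SVP in the gas phase.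

From where is the barrier counted? Every number so far starts at the reactant at its lowest located minimum. The minimum at the reactant end of the path is a starting point of its own. Counted from there, the step has a 19.3 kcal/mol barrier in electronic energy above the minimum at the reactant end of the path at ωB97M-V/def2-TZVP//B3LYP-D3(BJ)/def2-SVP in the gas phase.

Where does the step lead?

The step has a -20.9 kcal/mol reaction energy in electronic energy between the minima at the two ends of the path at ωB97M-V/def2-TZVP//B3LYP-D3(BJ)/def2-SVP in the gas phase.

The calculation gives a -19.4 kcal/mol reaction energy in electronic energy between the minima at the two ends of the path at B3LYP-D3(BJ)/def2-SVP in the gas phase.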